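`CC(C)(C)[N+:5](=[CH2:2])[O-:7].CO[C:9]#[CH:8]>>CO[C:9]1=[CH:8][O:7][N:5](C(C)(C)C)[CH2:2]1`

`CC(C)(C)[N+:5](=[CH2:2])[O-:7].C[C:9]#[CH:8]>>CC(C)(C)[N:5]1[CH2:2][C:9](C)=[CH:8][O:7]1`

Taken from left to right as drawn, the one reaction is a 1,3-dipolar cycloaddition of a nitrone to an alkyne and so is the other.

One group on C9 separates the two reactions: the methoxy member carries a methoxy group there, the methyl member a methyl group. On the left-hand side of each stand two molecules. One is the same nitrone in both members, with the methylene carbon C2 double-bonded to N5, which bears a tert-butyl group and the oxygen O7; N5 has a formal positive charge and O7 a formal negative charge. The other is a terminal alkyne, with a triple bond between C9 and the hydrogen-bearing C8. On the right-hand side of each stands one molecule, a ring of five atoms running O7, N5, C2, C9, C8. Two bonds form in both members: C2-C9 and O7-C8. C2-N5 drops to a single bond. The triple bond C9-C8 is a double bond on the right-hand side, and the formal charges on N5 and O7 are gone. The changed group sits directly on C9 on both sides: on the left-hand side on an end of the triple bond, on the right-hand side on a ring carbon that holds the new bond to C2 and the double bond to C8. In the methoxy member its oxygen is the atom bonded to C9, and its methyl carbon is bonded to that oxygen.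

Two reaction energies within 1.0 kcal/mol of each other are too close to call; otherwise the more negative one is named as the lower; the structures of reactants and products were optimised once, in the gas phase, and both media use them; either member's reaction energy is a difference between the separate, relaxed molecules of the two sides: right-hand side less left-hand side; what is compared throughout is the electronic reaction energy at B3LYP-D3(BJ)/def2-SVP. The reaction energies in the gas phase are -52.7 kcal/mol (the methoxy member) and -47.1 kcal/mol (the methyl member): a difference of 5.6 kcal/mol, and the methoxy member lies lower. The methoxy member has a reaction energy of -47.9 kcal/mol in a conductor-like polarizable continuum model of acetonitrile, the methyl member one of -42.0 kcal/mol: the methoxy member is lower in reaction energy by 5.9 kcal/mol. On paper, the methyl member's reaction forwards and the methoxy member's backwards add up to an exchange, whose energy is the methyl member's reaction energy less the methoxy member's. On going from the gas phase to the conductor-like model of acetonitrile the reaction energy of the methoxy member shifts by +4.8 kcal/mol, the one of the methyl member by +5.1 kcal/mol; that takes the difference from +5.6 kcal/mol to +5.9 kcal/mol: a change of 0.3 kcal/mol. The count for this class covers 301 pairs built from 307 reactions: 0.4 kcal/mol is the median size of a difference's change, 5.4 kcal/mol that of a reaction energy's shift; in eight pairs out of ten the change is 1.0 kcal/mol or less; a lower member is named in the gas phase in 193 pairs; in the conductor-like model of acetonitrile that member stays lower in 174, gives way in none, and the call is too close in 19; that count includes this pair. On a further pair from this class, take the difference as it stands in the gas phase and use that value in the conductor-like model of acetonitrile: eight pairs out of ten stay within 1.0 kcal/mol; the ranking is kept in 174 of 193 ranked pairs; one reaction energy alone shifts by 5.4 kcal/mol in the median, at least double the 0.4 kcal/mol of a difference; the counts compare one setting with the other and give no verdict on the continuum model. The rule, applied to this pair, misses by 0.3 kcal/mol, within the 1.0 kcal/mol allowed; the ranking is the same both times: the methoxy member lies lower in the gas phase and in the conductor-like model of acetonitrile.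

How often such an estimate holds was counted on some computed cases of the class; for further cases it may hold less often.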